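`C[Se@:9](=[O:1])[CH2:3][CH2:2]C1CC1`

H2-O1 has to form, H2-C2 has to break and C3-Se9 has to break in this step: `C[Se@:9](=[O:1])[CH2:3][CH2:2]C1CC1>>C[Se:9][OH:1].C1CC1[CH:2]=[CH2:3]`. The step drawn here, read from left to right, is a selenoxide syn elimination.

The starting molecule is small, and the drawing shows no formal charge on any atom. Selenium, Se9, carries three groups as drawn: a methyl group, the oxygen O1 through a double bond, and the carbon C3 of a short chain. The drawing also fixes the configuration at Se9, which is a stereocentre. C3 is a methylene group joined to C2, and it bears no substituent beyond its two hydrogens. C2 is a methylene carbon as well. H2 is one of its two hydrogens, and its other carbon neighbour is a cyclopropyl group. That three-membered carbon ring has no labelled atom, and none of its bonds is among those that change. The hydrogen H2 starts on C2, the carbon one removed from selenium, and its receiver is the oxygen O1.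

Two molecules come out of the step. In the selenium product, O1 bears the former H2 as a hydroxyl group, Se9-O1 drops to a single bond, and Se9 keeps its methyl group and has lost its link to the chain. In the hydrocarbon product, C2-C3 rises to a double bond, so C3 is now a terminal methylene end and C2 bears one hydrogen and the cyclopropyl group.

Both barriers are electronic energies in the gas phase, counted from the reactant at its lowest located minimum, on geometries from B3LYP-D3(BJ)/def2-SVP. Between B3LYP/def2-SVP and B3LYP-D3(BJ)/def2-SVP this step's barrier moves by +0.3 kcal/mol: from 19.2 kcal/mol to 19.5 kcal/mol. In its class, 62 steps computed alike, the same change comes to +0.7 kcal/mol in the median and to between +0.1 kcal/mol and +1.1 kcal/mol in eight of ten: this step lies inside that span. For a next step of this class computed alike: add the class's median to the barrier at B3LYP/def2-SVP and allow for 0.6 kcal/mol: in eight of ten or more of these steps the sum lay that near the barrier at B3LYP-D3(BJ)/def2-SVP. For this step the sum is 19.9 kcal/mol and the barrier at B3LYP-D3(BJ)/def2-SVP 19.5 kcal/mol: 0.4 kcal/mol apart, within the allowance; with nothing added the two barriers lie 0.3 kcal/mol apart; this step is one of the 62 steps counted. This step's barrier is better taken from ωB97M-V/def2-TZVP, which on the same geometries gives 27.3 kcal/mol.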